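The step is drawn as `[CH3:9][OH:1].CC(C)CC/[CH:3]=[N:6]/C>>[CH2:9]=[O:1].CC(C)CC[CH2:3][NH:6]C`. C9 carries O1 and three hydrogens, H9 among them, and it bears no alkyl group. O1 carries H1. C3 bears one hydrogen and a branched alkyl chain, and N6 carries a methyl group. Across the arrow, H9-C9 and O1-H1 break, while H9-C3 and H1-N6 form. C9-O1 rises to a double bond and C3-N6 drops to a single bond.

As drawn, from left to right, this step is an uncatalysed transfer of two hydrogens from an alcohol to an imine.

The forecaster reasoned that oxidising the alcohol would cost a good deal because C9 carries no alkyl group. The forecaster thought that adding two hydrogens to the imine would release somewhat less, and it expected a net cost. The forecaster reasoned that both hydrogens would have to be partly detached at the same time, and it expected the charge developing on O1 to be poorly stabilised. It expected the nitrogen to help only modestly by pulling H1. The forecaster concluded that the barrier would lie above the reaction energy.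

The height of the saddle point is the next question, and it needs a stated convention: barriers are counted from the separated molecules; unless something else is named they are given in electronic energy, in the gas phase, at ωB97M-V/def2-TZVP//B3LYP-D3(BJ)/def2-SVP. The calculation finds a barrier in electronic energy above the separated molecules at ωB97M-V/def2-TZVP//B3LYP-D3(BJ)/def2-SVP in the gas phase that comes to 29.5 kcal/mol. As to that height, the blind forecast of 40.0 kcal/mol for the barrier in electronic energy above the separated molecules at ωB97M-V/def2-TZVP//B3LYP-D3(BJ)/def2-SVP in the gas phase was 10.5 kcal/mol too high.

One saddle point can carry several numbers, and the kinds of energy are taken here in turn. Next comes a barrier in electronic energy with zero-point energy above the separated molecules at ωB97M-V/def2-TZVP//B3LYP-D3(BJ)/def2-SVP in the gas phase that comes to 28.4 kcal/mol. The enthalpy of activation is the difference in enthalpy between the saddle point and the starting molecules, with thermal energy included alongside the zero-point term. That quantity appears as a barrier in enthalpy above the separated molecules at ωB97M-V/def2-TZVP//B3LYP-D3(BJ)/def2-SVP in the gas phase that comes to 27.3 kcal/mol. The step to free energy brings a barrier in free energy (harmonic, 1 atm) above the separated molecules at ωB97M-V/def2-TZVP//B3LYP-D3(BJ)/def2-SVP in the gas phase that comes to 40.2 kcal/mol. Changing the treatment of the low modes gives a barrier in free energy (low modes after Grimme, 1 atm) above the separated molecules at ωB97M-V/def2-TZVP//B3LYP-D3(BJ)/def2-SVP in the gas phase that comes to 40.6 kcal/mol. With the change of standard state, the harmonic treatment gives a barrier in free energy (harmonic, 1 M) above the separated molecules at ωB97M-V/def2-TZVP//B3LYP-D3(BJ)/def2-SVP in the gas phase that comes to 38.3 kcal/mol. The low-mode treatment then gives a barrier in free energy (low modes after Grimme, 1 M) above the separated molecules at ωB97M-V/def2-TZVP//B3LYP-D3(BJ)/def2-SVP in the gas phase that comes to 38.7 kcal/mol.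

The geometries now stay fixed while the method changes. With the saddle point and the minima on both sides kept as optimised at B3LYP-D3(BJ)/def2-SVP, the barrier in electronic energy above the separated molecules in the gas phase comes to 19.0 kcal/mol at B3LYP-D3(BJ)/def2-SVP, 27.0 kcal/mol at M06-2X/6-31G(d), 17.7 kcal/mol at PBE0-D3(BJ)/def2-SVP, 22.3 kcal/mol at PBE0-D3(BJ)/def2-TZVP and 29.5 kcal/mol at ωB97M-V/def2-TZVP. Set against the geometry's own level, in electronic energy in the gas phase, the change from B3LYP-D3(BJ)/def2-SVP to M06-2X/6-31G(d)//B3LYP-D3(BJ)/def2-SVP raises the barrier, counted from the separated molecules, by 8.0 kcal/mol. In the same comparison, in electronic energy in the gas phase, the change from B3LYP-D3(BJ)/def2-SVP to PBE0-D3(BJ)/def2-SVP//B3LYP-D3(BJ)/def2-SVP lowers the barrier, counted from the separated molecules, by 1.3 kcal/mol, and in electronic energy in the gas phase, the change from B3LYP-D3(BJ)/def2-SVP to PBE0-D3(BJ)/def2-TZVP//B3LYP-D3(BJ)/def2-SVP raises the barrier, counted from the separated molecules, by 3.3 kcal/mol.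

What remains is where the step leads. The path closes with a 7.2 kcal/mol reaction energy in electronic energy between the minima at the two ends of the path at ωB97M-V/def2-TZVP//B3LYP-D3(BJ)/def2-SVP in the gas phase. The optimising level records a 7.6 kcal/mol reaction energy in electronic energy between the minima at the two ends of the path at B3LYP-D3(BJ)/def2-SVP in the gas phase. The calculation also reports a 1.5 kcal/mol reaction energy in electronic energy between the separate, relaxed molecules of the two sides at ωB97M-V/def2-TZVP//B3LYP-D3(BJ)/def2-SVP in the gas phase. The blind forecast of 5.0 kcal/mol for the reaction energy in electronic energy between the separate, relaxed molecules of the two sides at ωB97M-V/def2-TZVP//B3LYP-D3(BJ)/def2-SVP in the gas phase was 3.5 kcal/mol too high.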